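I start with the two partners, every bond still as drawn. The step is `N#CC[C:4](CC#N)=[S+:9][O-:1].C[C:2]#[C:3]C(F)F>>C[C:2]1=[C:3](C(F)F)[C:4](CC#N)(CC#N)[S:9][O:1]1`. The step drawn here, read from left to right, is a 1,3-dipolar cycloaddition of a sulfine (a thiocarbonyl oxide) to an alkyne.

I read the left partner, `N#CC[C:4](CC#N)=[S+:9][O-:1]`, atom by atom. C4 carries two cyanomethyl groups. C4 is double-bonded to S9. S9 carries a formal plus charge and is bonded to O1, which carries a formal minus charge. That gives a chain of three atoms: C4, S9, O1.

The right partner is `C[C:2]#[C:3]C(F)F`. C2 and C3 share a triple bond. C2 carries a methyl group. C3 carries a difluoromethyl group.

Now the right-hand side, `C[C:2]1=[C:3](C(F)F)[C:4](CC#N)(CC#N)[S:9][O:1]1`. I count its ring: C2, C3, C4, S9, O1. That is five atoms. C4 still carries both cyanomethyl groups. C2 keeps the methyl group and is now bonded to O1. C3 keeps the difluoromethyl group and is now bonded to C4. This molecule as drawn has no formal charges.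

So I write down the bond changes. C4-C3 forms. O1-C2 forms. Those are the two new bonds. C4-S9 drops to a single bond. C3-C2 drops to a double bond. S9-O1 is drawn single on both sides.

Several things are open. Where on the path does the transition state lie? How high is it? Is there a stop on the way? Do C4-C3 and O1-C2 change together or one after the other? I take these in turn, walking from the reactant end.

I need a scale for energies and one for bonds. What follows is electronic energy at B3LYP-D3(BJ)/def2-SVP in the gas phase wherever nothing else is named, with each barrier counted from the complex of the two partners. The bond orders are of Wiberg's kind, in the IAO basis and the charges are IAO charges.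

I look at the two gaps between the partners: C4 to C3, and O1 to C2. 3% into the stretch of the path in which the bonds change, the electronic energy at B3LYP-D3(BJ)/def2-SVP in the gas phase stands at 11.9 kcal/mol above the complex of the two partners; C4-C3 is 2.64 Å long (bond order 0.06), O1-C2 is 2.52 Å long (0.06).

On to the top of the climb. Where is it? The transition state lies at 37% of the stretch of the path in which the bonds change. Judged by how far the bond changes have come, the transition state is early.

How high is that top? The calculation reports a barrier in electronic energy above the complex of the two partners at B3LYP-D3(BJ)/def2-SVP in the gas phase that comes to 20.2 kcal/mol, and beside it stands a barrier in electronic energy above the complex of the two partners at ωB97M-V/def2-TZVP//B3LYP-D3(BJ)/def2-SVP in the gas phase that comes to 27.1 kcal/mol.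

Does the walk pause anywhere? The path runs in one stage.

Now the two new bonds, each on its own. Where does each reach the middle of its change? C4-C3 reaches half of its change at 48% of the stretch of the path in which the bonds change. O1-C2 reaches half of its change at 57% of that stretch.

I walk on to the close of the stretch. The atoms to watch are the same two pairs, now inside the ring of five. 99% into the stretch of the path in which the bonds change, the electronic energy at B3LYP-D3(BJ)/def2-SVP in the gas phase stands at 37.4 kcal/mol below the complex of the two partners; C4-C3 is 1.61 Å long (bond order 0.95), O1-C2 is 1.40 Å long (1.04). The point at 99% of that stretch is not the path's end: its energy stands 21.4 kcal/mol above the minimum at the product end of the path. The whole step carries a -58.8 kcal/mol reaction energy in electronic energy between the minima at the two ends of the path at B3LYP-D3(BJ)/def2-SVP in the gas phase. A basis as small as def2-SVP describes oxidised sulfur poorly. With the geometries unchanged, a better level, ωB97M-V/def2-TZVP, gives this step a reaction energy of -52.2 kcal/mol.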